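Look with me at the reaction as drawn: `CC(C)/[CH:9]=[S+:3]/[O-:7].C[C:4](C1CC1)=[CH2:5]>>CC(C)[C@H:9]1[S:3][O:7][C@:4](C)(C2CC2)[CH2:5]1`. What sits on the reacting atoms? On the left, C9 carries an isopropyl group and one hydrogen, and it is double-bonded to S3. S3 bears a formal plus charge, and O7, bonded to S3, bears a formal minus charge. In the second molecule, C4 carries a methyl group and a cyclopropyl group, while C5 is a bare methylene end.

Now compare the product. Which atoms have found new partners? Two bonds form, C9-C5 and O7-C4, so the oxygen end lands on the carbon with the two groups and C9 lands on the methylene end. C9-S3 drops to a single bond, and C5-C4 drops to a single bond. Count the product ring: C9, S3, O7, C4 and C5, five atoms in all. As drawn, from left to right, this step is a 1,3-dipolar cycloaddition of a sulfine (a thiocarbonyl oxide) to an alkene.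

The saddle point and the minima on both sides were optimised at B3LYP-D3(BJ)/def2-SVP in the gas phase, and every other level here is a single point on those structures. How high is the barrier over these structures? And how far does that number differ from one level to the next? For what comes now, the level is B3LYP-D3(BJ)/def2-SVP in the gas phase and the energies are given in electronic energy, unless something else is named; a barrier is counted from the separated molecules.

Start with the shifts. Take the level that keeps the basis set of the geometry's own level and carries another name. In electronic energy in the gas phase, the change from B3LYP-D3(BJ)/def2-SVP to B3LYP/def2-SVP//B3LYP-D3(BJ)/def2-SVP raises the barrier, counted from the separated molecules, by 10.2 kcal/mol. Next come two levels that keep the name of the geometry's own level and change the basis set. Here is the first of them: in electronic energy in the gas phase, the change from B3LYP-D3(BJ)/def2-SVP to B3LYP-D3(BJ)/6-31G(d)//B3LYP-D3(BJ)/def2-SVP moves the barrier, counted from the separated molecules, by 0.5 kcal/mol, which counts as about the same. And the second? In electronic energy in the gas phase, the change from B3LYP-D3(BJ)/def2-SVP to B3LYP-D3(BJ)/def2-TZVP//B3LYP-D3(BJ)/def2-SVP raises the barrier, counted from the separated molecules, by 8.0 kcal/mol. Finally, take a level with another name and another basis set. In electronic energy in the gas phase, the change from B3LYP-D3(BJ)/def2-SVP to ωB97X-D/def2-TZVP//B3LYP-D3(BJ)/def2-SVP raises the barrier, counted from the separated molecules, by 12.9 kcal/mol.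

You have the shifts, so now you can have the barriers themselves, in the same order, with the geometry's own level at the head. Keeping the structures of the saddle point and of the minima on both sides as B3LYP-D3(BJ)/def2-SVP gave them, the barrier in electronic energy above the separated molecules in the gas phase is 6.0 kcal/mol at B3LYP-D3(BJ)/def2-SVP, 16.2 kcal/mol at B3LYP/def2-SVP, 6.5 kcal/mol at B3LYP-D3(BJ)/6-31G(d), 14.0 kcal/mol at B3LYP-D3(BJ)/def2-TZVP and 18.8 kcal/mol at ωB97X-D/def2-TZVP.

What about the two ends of the step, product against reactants? The geometry's own level opens with a reaction energy in electronic energy between the separate, relaxed molecules of the two sides at B3LYP-D3(BJ)/def2-SVP in the gas phase that comes to -47.2 kcal/mol. Next in the order stands a reaction energy in electronic energy between the separate, relaxed molecules of the two sides at B3LYP/def2-SVP//B3LYP-D3(BJ)/def2-SVP in the gas phase that comes to -37.4 kcal/mol. Then comes a reaction energy in electronic energy between the separate, relaxed molecules of the two sides at B3LYP-D3(BJ)/6-31G(d)//B3LYP-D3(BJ)/def2-SVP in the gas phase that comes to -45.3 kcal/mol. After it stands a reaction energy in electronic energy between the separate, relaxed molecules of the two sides at B3LYP-D3(BJ)/def2-TZVP//B3LYP-D3(BJ)/def2-SVP in the gas phase that comes to -28.3 kcal/mol. The order closes with a reaction energy in electronic energy between the separate, relaxed molecules of the two sides at ωB97X-D/def2-TZVP//B3LYP-D3(BJ)/def2-SVP in the gas phase that comes to -34.2 kcal/mol.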